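`COC(=O)C[N:6]=[N+:4]=[N-:7].O=C[CH:9]=[CH2:1]>>COC(=O)C[N:6]1[N:4]=[N:7][C@@H:9](C=O)[CH2:1]1` is the formyl member, and `COC(=O)C[N:6]=[N+:4]=[N-:7].CC(=O)N[CH:9]=[CH2:1]>>COC(=O)C[N:6]1[N:4]=[N:7][C@@H:9](NC(C)=O)[CH2:1]1` is the acetamido member. One class holds both reactions shown: taken from left to right as drawn, either one is a 1,3-dipolar cycloaddition of an azide to an alkene.

Both reactions start from the same azide, `COC(=O)C[N:6]=[N+:4]=[N-:7]`, and both end in the same kind of ring. Left-hand side of the formyl member: that azide plus `[CH2:1]=[CH:9]C=O`. Left-hand side of the acetamido member: that azide plus `[CH2:1]=[CH:9]NC(C)=O`. The three azide nitrogens are linked in the order N6, N4, N7, and N6 carries the methylene bearing the ester group. In each alkene the double bond is C1-C9, and C1 is a bare methylene end. Right-hand side of the formyl member: `COC(=O)C[N:6]1[CH2:1][C@H:9](C=O)[N:7]=[N:4]1`. Right-hand side of the acetamido member: `COC(=O)C[N:6]1[CH2:1][C@H:9](NC(C)=O)[N:7]=[N:4]1`. Each is a single molecule with a five-membered ring made of N6, N4, N7, C9 and C1. Two bonds are new in both members: N6-C1 and N7-C9. Nothing breaks as drawn, but C1-C9 drops to a single bond and N6-N4 drops to a single bond. The changed group is the substituent on C9. In the formyl member it is the formyl group, joined through its carbon; in the acetamido member it is the acetamido group, joined through its nitrogen. On the left-hand side it sits on the alkene carbon C9, on the right-hand side on the ring carbon C9, so on each side it is directly on an atom whose bonds change.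

A difference of 1.0 kcal/mol or less is too close to call; above that, the lower reaction energy is the more negative or less positive one; reactants and products keep their gas-phase structures, and the solvent model is applied to these in a single-point calculation; what is compared throughout is the electronic reaction energy at B3LYP-D3(BJ)/def2-SVP; either member's reaction energy is a difference between the separate, relaxed molecules of the two sides: right-hand side less left-hand side. In the gas phase the formyl member shows a reaction energy of -27.8 kcal/mol, the acetamido member one of -29.6 kcal/mol; the difference comes to 1.8 kcal/mol, and the lower value belongs to the acetamido member. The formyl member has a reaction energy of -27.1 kcal/mol in a conductor-like polarizable continuum model of acetonitrile, the acetamido member one of -28.9 kcal/mol; the two differ by 1.8 kcal/mol, with the acetamido member the lower. The difference, the acetamido member's reaction energy less the formyl member's, is what a formal exchange would cost or give: the acetamido member's reaction forwards together with the formyl member's backwards. The shifts from the gas phase to the conductor-like model of acetonitrile are +0.7 kcal/mol (the formyl member) and +0.7 kcal/mol (the acetamido member): the difference stays at -1.8 kcal/mol, the same to the tenth. From 758 reactions of this class 837 pairs were formed and counted: one reaction energy shifts by 1.0 kcal/mol and a pair's difference by 0.5 kcal/mol (median sizes); in eight pairs out of ten the difference changes by 1.3 kcal/mol at most; a lower member is named in the gas phase in 574 pairs; in the conductor-like model of acetonitrile that member stays lower in 505, gives way in 8, and the call is too close in 61; this pair was itself counted for the class. For a pair of the class that was not counted, the difference in the gas phase is kept as the estimate in the conductor-like model of acetonitrile, with 1.3 kcal/mol either way covering eight cases out of ten; of the 574 ranked pairs the ranking survives in 505; a difference changes by 0.5 kcal/mol in the median, a reaction energy on its own shifts by 1.0 kcal/mol: at least twice as much; the accuracy of the continuum model is not what these counts test. The rule holds exactly here: the difference is the same to the tenth at both settings; and the acetamido member keeps the lower reaction energy from the gas phase to the conductor-like model of acetonitrile.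

How often such an estimate holds was counted on some computed cases of the class; for further cases it may hold less often.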